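Look first at what sits on the reacting atoms. In the diene `C1CC1/[CH:8]=[CH:5]/[CH:9]=[CH2:4]` a cyclopropyl group hangs on C8, while C4 is a plain methylene end. In the dienophile `O=C[CH:2]=[CH2:6]` the aldehyde group is attached to C2, and C6 is again a methylene end. What has to happen? C4-C6 forms and C8-C2 forms, so a cyclohexene ring closes. C9-C5 rises to a double bond. C4-C9 drops to a single bond, C5-C8 drops to a single bond, and C6-C2 drops to a single bond. The product `O=C[C@@H:2]1[C@@H:8](C2CC2)[CH:5]=[CH:9][CH2:4][CH2:6]1` carries the cyclopropyl group and the aldehyde group on neighbouring ring carbons. At the saddle point the reacting atoms form a ring of six atoms, in the exo shape, with the aldehyde's carbonyl group s-cis to the C6-C2 double bond.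

How high would you guess the barrier from the drawing alone? The forecaster reasoned that the aldehyde group pulls electron density out of the dienophile's double bond. It thought that the cyclopropyl group is only a mild donor on the diene. The forecaster judged that the s-cis carbonyl would help a little, and that the exo shape should cost a small penalty. For the reaction energy, the forecaster argued that trading two pi bonds for two sigma bonds should release much energy, and that the substituents would alter this very little.

Now you need a convention: the level is ωB97M-V/def2-TZVP//B3LYP-D3(BJ)/def2-SVP in the gas phase and the energies are given in electronic energy, unless something else is named; a barrier is counted from the separated molecules. For the climb to the saddle point, the calculation finds a barrier in electronic energy above the separated molecules at ωB97M-V/def2-TZVP//B3LYP-D3(BJ)/def2-SVP in the gas phase that comes to 16.7 kcal/mol. The blind forecast of 19.0 kcal/mol for the barrier in electronic energy above the separated molecules at ωB97M-V/def2-TZVP//B3LYP-D3(BJ)/def2-SVP in the gas phase came out 2.3 kcal/mol too high. On the product side, the blind forecast of -40.0 kcal/mol for the reaction energy in electronic energy between the separate, relaxed molecules of the two sides at ωB97M-V/def2-TZVP//B3LYP-D3(BJ)/def2-SVP in the gas phase came out 3.2 kcal/mol too high.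

Is that the only barrier you can quote for this saddle point? You can also walk through the kinds of energy. With zero-point energy you get a barrier in electronic energy with zero-point energy above the separated molecules at ωB97M-V/def2-TZVP//B3LYP-D3(BJ)/def2-SVP in the gas phase that comes to 19.0 kcal/mol. Next comes a barrier in enthalpy above the separated molecules at ωB97M-V/def2-TZVP//B3LYP-D3(BJ)/def2-SVP in the gas phase that comes to 18.1 kcal/mol. The free energy of activation is the difference in free energy between the saddle point and the starting molecules, with the thermal and entropy terms at a chosen temperature and standard state included. Here it is a barrier in free energy (harmonic, 1 atm) above the separated molecules at ωB97M-V/def2-TZVP//B3LYP-D3(BJ)/def2-SVP in the gas phase that comes to 31.5 kcal/mol. Treat the low modes differently and you have a barrier in free energy (low modes after Grimme, 1 atm) above the separated molecules at ωB97M-V/def2-TZVP//B3LYP-D3(BJ)/def2-SVP in the gas phase that comes to 32.2 kcal/mol. Change the standard state and the harmonic value becomes a barrier in free energy (harmonic, 1 M) above the separated molecules at ωB97M-V/def2-TZVP//B3LYP-D3(BJ)/def2-SVP in the gas phase that comes to 29.6 kcal/mol.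

And what do other levels say? Keep the structures fixed: on the geometries optimised at B3LYP-D3(BJ)/def2-SVP, the saddle point's and those of the minima on both sides, the barrier in electronic energy above the separated molecules in the gas phase comes to 9.1 kcal/mol at B3LYP-D3(BJ)/def2-SVP, 12.0 kcal/mol at M06-2X/6-31G(d), 15.5 kcal/mol at M06-2X/def2-TZVP, 7.2 kcal/mol at PBE0-D3(BJ)/def2-SVP and 16.7 kcal/mol at ωB97M-V/def2-TZVP.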